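`C[NH:7][CH:2](C[OH:3])[C:6](O)=[O:5]`

Notes to self on this step. The ring in which the bonds change at the saddle point has six atoms: C2, O3, H3, O5, C6 and N7. The reactant is `C[NH:7][CH:2](C[OH:3])[C:6](O)=[O:5]`. C2 carries the methylamino nitrogen N7, the acid carbon C6 and a methylene group that holds the hydroxyl O3-H3. C6 bears the carbonyl oxygen O5 and a hydroxyl group of its own.

Reading across to the product `C[NH:7][C:6](O)([OH:5])[CH:2]1C[O:3]1`, three bonds are new and two are gone. C6-N7 forms, and C2-N7 breaks, so the nitrogen moves from C2 to the neighbouring carbon. C2-O3 forms, which closes a three-membered ring of C2, the methylene carbon and O3. O3-H3 breaks, and O5-H3 forms, so the hydrogen ends up on what was the carbonyl oxygen. C6-O5 drops to a single bond. C6 in the product holds two hydroxyl groups, N7 and C2. The whole change in one line: `C[NH:7][CH:2](C[OH:3])[C:6](O)=[O:5]>>C[NH:7][C:6](O)([OH:5])[CH:2]1C[O:3]1`.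

The saddle point and the minima on both sides of it were optimised at B3LYP-D3(BJ)/def2-SVP in the gas phase. The two other levels are single points on those geometries.

Questions to keep in mind when I come back to this. How high is the barrier for moving five bonds in the same step? How much does that number move when the level changes, and in which direction? How does the product end of the path sit against the reactant end?

Convention for everything below: energies are given in electronic energy at B3LYP-D3(BJ)/def2-SVP in the gas phase, unless something else is named, and a barrier is counted from the minimum at the reactant end of the path.

Shifts before absolute numbers, taking one level after the other. For the barrier, going from B3LYP-D3(BJ)/def2-SVP to M06-2X/def2-TZVP//B3LYP-D3(BJ)/def2-SVP, in electronic energy in the gas phase, raises the barrier, counted from the minimum at the reactant end of the path, by 3.2 kcal/mol. With the second of the two, going from B3LYP-D3(BJ)/def2-SVP to ωB97M-V/def2-TZVP//B3LYP-D3(BJ)/def2-SVP, in electronic energy in the gas phase, raises the barrier, counted from the minimum at the reactant end of the path, by 1.7 kcal/mol.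

Now the barriers themselves, same order of levels. The calculation gives a 72.5 kcal/mol barrier in electronic energy above the minimum at the reactant end of the path at B3LYP-D3(BJ)/def2-SVP in the gas phase. Next it gives a 75.7 kcal/mol barrier in electronic energy above the minimum at the reactant end of the path at M06-2X/def2-TZVP//B3LYP-D3(BJ)/def2-SVP in the gas phase. Then it gives a 74.2 kcal/mol barrier in electronic energy above the minimum at the reactant end of the path at ωB97M-V/def2-TZVP//B3LYP-D3(BJ)/def2-SVP in the gas phase.

Reaction energies, kept apart from the barriers. The calculation gives a reaction energy in electronic energy between the minima at the two ends of the path at B3LYP-D3(BJ)/def2-SVP in the gas phase that comes to 33.9 kcal/mol. Next comes a reaction energy in electronic energy between the minima at the two ends of the path at M06-2X/def2-TZVP//B3LYP-D3(BJ)/def2-SVP in the gas phase that comes to 27.6 kcal/mol. The calculation then gives a reaction energy in electronic energy between the minima at the two ends of the path at ωB97M-V/def2-TZVP//B3LYP-D3(BJ)/def2-SVP in the gas phase that comes to 29.7 kcal/mol.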